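Question: trace the reaction `Fc1c(F)c(F)c([C:1]#[CH:3])c(F)c1F.C[S:5][OH:8]>>C[S@:5]([C:1](c1c(F)c(F)c(F)c(F)c1F)=[CH2:3])=[O:8]` along its path and state how its bonds change.

Answer: at the reactant end of the path stand two partners, the alkyne `[CH:3]#[C:1]c1c(F)c(F)c(F)c(F)c1F` and the sulfenic acid `C[S:5][OH:8]`. In the alkyne, C1 carries the ring with its five fluorine atoms and is triply bonded to the terminal carbon C3. In the sulfenic acid, S5 carries a methyl group and O8, and O8 carries H8. The product `[CH2:3]=[C:1](c1c(F)c(F)c(F)c(F)c1F)[S@@:5](C)=[O:8]` shows what has to happen. There S5 is bonded to C1, the former H8 is bonded to C3 beside the hydrogen that C3 already had, and S5 keeps both its methyl group and O8. Two new bonds form, C3-H8 and C1-S5, and one breaks, O8-H8. Between C1 and C3 the drawing has a triple bond on the left and a double bond on the right, and between S5 and O8 a single bond on the left and a double bond on the right. C1 ends up carrying the ring, S5 and the double bond to C3. As drawn, from left to right, this step is a syn addition of a sulfenic acid to an alkyne over five centres, giving the vinyl sulfoxide.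

Three matters are open: where the transition state lies, how high it stands, and how the changes in the bonds are timed. What follows is electronic energy at B3LYP-D3(BJ)/def2-SVP in the gas phase wherever nothing else is named, with each barrier counted from the complex of the two partners. By bond order is meant the Wiberg bond order in the IAO basis, by charge the IAO charge.

The atoms to watch along the path are H8, C3, C1 and S5. Once 25% of the stretch of the path in which the bonds change lies behind, the electronic energy at B3LYP-D3(BJ)/def2-SVP in the gas phase has come to 10.1 kcal/mol above the complex of the two partners; C3-H8 measures 1.74 Å (bond order 0.12), C1-S5 measures 2.63 Å (0.13), O8-H8 measures 1.01 Å (0.74).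

Where does the transition state lie? The transition state comes at 48% of the stretch of the path in which the bonds change. The climb to that saddle point comes out as a barrier of 14.7 kcal/mol at B3LYP-D3(BJ)/def2-SVP in the gas phase, in electronic energy, above the complex of the two partners. Beside it stands a barrier of 18.7 kcal/mol at ωB97M-V/def2-TZVP//B3LYP-D3(BJ)/def2-SVP in the gas phase, in electronic energy, above the complex of the two partners.

How far have the bonds come at the transition state? The three forming and breaking bonds have made 40% of their change in bond order at the transition state, on average: by that measure (under 40% early, over 60% late) it is central; where it lies on the way, in per cent of the stretch, is another measure. Do O8-H8 and C3-H8 change one after the other, or as one movement? Along the path O8-H8 and C3-H8 change together. Which of these two has come further at the transition state? At the transition state, O8-H8 and C3-H8 are about equally far along. Where along the stretch does each bond reach the midpoint of its change? C3-H8 reaches half of its change at 50% of the stretch of the path in which the bonds change; O8-H8 reaches half of its change at 50% of that stretch; C1-S5 reaches half of its change at 53% of that stretch.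

Now look at the three bonds again, C3-H8, C1-S5 and O8-H8, past the saddle point. Once 98% of the stretch of the path in which the bonds change lies behind, the electronic energy at B3LYP-D3(BJ)/def2-SVP in the gas phase has come to 11.4 kcal/mol below the complex of the two partners; C3-H8 measures 1.10 Å (bond order 0.89), C1-S5 measures 2.00 Å (0.73), O8-H8 measures 2.00 Å (0.04).

The path goes on beyond the point at 98% of that stretch: the energy there is still 5.7 kcal/mol above the minimum at the product end of the path. The step has a reaction energy of -17.1 kcal/mol at B3LYP-D3(BJ)/def2-SVP in the gas phase, in electronic energy, between the minima at the two ends of the path. Oxidised sulfur needs a larger basis than def2-SVP. This step's reaction energy is better taken from ωB97M-V/def2-TZVP, which on the same geometries gives -25.1 kcal/mol.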